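Notes to self on this pair. Both paths start from the same two molecules, the diazo ester `COC(=O)C(C)=[N+]=[N-]` and the alkyne `C#CCOCC`, and both end in a five-membered ring that holds both nitrogens of the diazo unit. I fix the labels once, on the labelled forms `COC(=O)[C:1](C)=[N+:4]=[N-:8]` and `CCOC[C:9]#[CH:5]`. C1 is the diazo carbon and carries the methyl group and the ester group. N4 is the nitrogen bonded to C1, and N8 is the terminal nitrogen. In the alkyne, C9 is the substituted carbon, the one with the ethoxymethyl chain, and C5 is the terminal carbon with its hydrogen.

The shared part is easy to read off. C1 and N8 are the two ends that bond to the alkyne, and each alkyne carbon takes one new bond. Two bonds form on each path. C1-N4 drops to a single bond in each product. The carbon-carbon triple bond of the alkyne ends up as the double bond of the ring.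

The fork is the orientation. Take the substituted carbon at nitrogen path: `COC(=O)[C:1](C)=[N+:4]=[N-:8].CCOC[C:9]#[CH:5]>>CCOC[C:9]1=[CH:5][C@:1](C)(C(=O)OC)[N:4]=[N:8]1`. Here C1-C5 forms and N8-C9 forms. The ring runs C1, C5, C9, N8, N4, with the ethoxymethyl chain on the carbon bonded to nitrogen. Now the substituted carbon at carbon path: `COC(=O)[C:1](C)=[N+:4]=[N-:8].CCOC[C:9]#[CH:5]>>CCOC[C:9]1=[CH:5][N:8]=[N:4][C@:1]1(C)C(=O)OC`. Here C1-C9 forms and N8-C5 forms. The ring runs C1, C9, C5, N8, N4, with the chain on the carbon bonded to C1.

Open questions. How far have the new bonds come at each transition state? How evenly is the work shared between them? What barrier does each path have, and do the two barriers separate the paths? Which product lies lower in energy?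

Both transition states have the same basic shape: the reacting atoms form a ring of five atoms, and each is s-trans, with the oxygen of the non-reacting carbonyl group on C1 on the side of its bond to C1 away from the double bond C1-N4.

Now the progress of the bonds, where the bond orders are of Wiberg's kind, in the IAO basis, at B3LYP-D3(BJ)/def2-SVP. For the orientation with the substituted carbon at nitrogen, C1-C5 has covered 31% of the way to its product bond order at the transition state of the substituted carbon at nitrogen path, and N8-C9 has covered 24% of the way to its product bond order. For the other orientation, C1-C9 has covered 28% of the way to its product bond order at the transition state of the substituted carbon at carbon path, and N8-C5 has covered 29% of the way to its product bond order.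

Next come the energies. Unless the sentence names something else, read every energy as electronic energy at ωB97M-V/def2-TZVP on geometries from B3LYP-D3(BJ)/def2-SVP in the gas phase and every barrier as measured from the separated molecules. Side by side, the barrier in electronic energy above the separated molecules at ωB97M-V/def2-TZVP//B3LYP-D3(BJ)/def2-SVP in the gas phase on the substituted carbon at carbon path, 17.7 kcal/mol, and that on the substituted carbon at nitrogen path, 17.5 kcal/mol, are about the same. Put as a gap, the barrier in electronic energy above the separated molecules at ωB97M-V/def2-TZVP//B3LYP-D3(BJ)/def2-SVP in the gas phase of the substituted carbon at nitrogen path and that of the substituted carbon at carbon path lie 0.2 kcal/mol apart, which counts as about the same. For the verdict, the substituted carbon at nitrogen path and the substituted carbon at carbon path lie too close to name a winner.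

What sets the two transition states apart, then? How far along is each overall? The mean share of their change in bond order that the two forming bonds have made at the transition state of the substituted carbon at carbon path, 28%, and that at the transition state of the substituted carbon at nitrogen path, 28%, are about the same. Where do they sit on the path? The transition state is early in both paths. How even is the bond formation in each? The synchronicity at the transition state of the substituted carbon at nitrogen path, 0.88, is smaller than that at the transition state of the substituted carbon at carbon path, 0.99. Looking inside the second orientation, at the transition state of the substituted carbon at carbon path, N8-C5 and C1-C9 are about equally far along.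

Now the two rings themselves, which differ in where C9 sits. The reaction energy in electronic energy between the separate, relaxed molecules of the two sides at ωB97M-V/def2-TZVP//B3LYP-D3(BJ)/def2-SVP in the gas phase on the substituted carbon at carbon path, -51.0 kcal/mol, is lower than that on the substituted carbon at nitrogen path, -49.4 kcal/mol.

To set beside those two barriers, the barrier in electronic energy above the separated molecules at B3LYP-D3(BJ)/def2-SVP in the gas phase on the substituted carbon at carbon path, 12.7 kcal/mol, and that on the substituted carbon at nitrogen path, 13.5 kcal/mol, are about the same.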